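`CO/[CH:8]=[CH:9]\[CH:4]=[CH2:1].O=C[CH:6]=[CH2:7]`

Let us start with the ring of six atoms in which the bonds change, going round it on the board: C1, C4, C9, C8, then C6 and C7. C1, C4, C9 and C8 belong to the diene; C6 and C7 belong to `[CH2:7]=[CH:6]C=O`, with C6 carrying the aldehyde group. Two new bonds close the ring, C1-C7 and C8-C6. C4-C9 rises to a double bond, while C1-C4, C9-C8 and C7-C6 each drop to a single bond.

We have two versions of this reaction in front of us, and they differ in one group. The methoxy member starts from the diene `[CH2:1]=[CH:4]/[CH:9]=[CH:8]\OC`. The acetoxy member starts from the diene `[CH2:1]=[CH:4]/[CH:9]=[CH:8]\OC(C)=O`. That group sits directly on C8, an atom that gains a bond in this step. C1 stands at the opposite end of the diene.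

What happens to the barrier when one group replaces the other? Does the swap show up in C8-C6 at the saddle point, in C1-C7, or in both? And where does each member end up?

Before we write any energy, we fix the convention: energies are given in electronic energy at ωB97M-V/def2-TZVP//B3LYP-D3(BJ)/def2-SVP in the gas phase, unless something else is named, and a barrier is counted from the separated molecules. The calculation comes to an 18.2 kcal/mol barrier in electronic energy above the separated molecules at ωB97M-V/def2-TZVP//B3LYP-D3(BJ)/def2-SVP in the gas phase for the methoxy member. Beside it we write a 19.2 kcal/mol barrier in electronic energy above the separated molecules at ωB97M-V/def2-TZVP//B3LYP-D3(BJ)/def2-SVP in the gas phase for the acetoxy member. Put as one difference, the barrier in electronic energy above the separated molecules at ωB97M-V/def2-TZVP//B3LYP-D3(BJ)/def2-SVP in the gas phase of the acetoxy member lies 1.1 kcal/mol above that of the methoxy member.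

Now we look at the saddle point of each member, one bond at a time. To follow how far a bond has come, we note that the bond orders are of Wiberg's kind, in the IAO basis, at B3LYP-D3(BJ)/def2-SVP. We begin at C8, where the group sits, and with its distance to C6. C8-C6 at the transition state of the acetoxy member, 2.53 Å, is shorter than that bond at the transition state of the methoxy member, 2.75 Å. And how far has that bond come? The share of its change in bond order that C8-C6 has made at the transition state of the acetoxy member, 22%, is larger than that at the transition state of the methoxy member, 16%.

Then we move to the opposite end of the diene, where C1 meets C7. C1-C7 at the transition state of the methoxy member, 1.96 Å, is shorter than that bond at the transition state of the acetoxy member, 2.03 Å. What about its progress? The share of its change in bond order that C1-C7 has made at the transition state of the methoxy member, 52%, and that at the transition state of the acetoxy member, 49%, are about the same.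

Within each member, which of the two new bonds has come further? C1-C7 is further along than C8-C6 at the transition state of the methoxy member, and at the transition state of the acetoxy member, C8-C6 is less advanced than C1-C7. Where on the path does the saddle point sit? The transition state is early in both members.

Where does the step end? The reaction energy in electronic energy between the separate, relaxed molecules of the two sides at ωB97M-V/def2-TZVP//B3LYP-D3(BJ)/def2-SVP in the gas phase for the acetoxy member, -45.5 kcal/mol, is lower than that for the methoxy member, -42.2 kcal/mol.

One more comparison of barriers goes up beside the one we started from. The barrier in electronic energy above the separated molecules at B3LYP-D3(BJ)/def2-SVP in the gas phase for the acetoxy member, 11.8 kcal/mol, is higher than that for the methoxy member, 10.3 kcal/mol.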